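What happens in the step `Cl[C:9]1=[C:3](Cc2ccccc2)[C@@H:5]2CC[C@H:8]1[C:4]2=[O:7]>>[O+:7]#[C-:4].Cl[C:9]1=[CH:8]CC[CH:5]=[C:3]1Cc1ccccc1`, and what barrier does the calculation give for it?

Let us start with what sits on the labelled atoms. C4 is a carbonyl carbon, double-bonded to O7, and it stands as a one-atom bridge between C5 and C8. C5 and C8 are the two bridgeheads. Each carries one hydrogen, and each is also tied to a methylene group of a two-carbon bridge. The third bridge is the double bond between C9 and C3. C9 bears the chlorine and is joined to C8, while C3 bears the benzyl group and is joined to C5. So the chlorine and the benzyl group stand on the alkene carbons, and those carbons stand right next to the bridgeheads.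

Now read the right-hand side of the reaction. One product is carbon monoxide, made of C4 and O7. The other is a six-membered ring with two double bonds, and it still carries the chlorine and the benzyl group. The carbonyl bridge therefore leaves as one piece of two atoms, and we can count what that demands. C8-C4 breaks and C5-C4 breaks, so each bridgehead gives up one bond. Inside the ring, C8-C9 rises to a double bond and C3-C5 rises to a double bond, while C9-C3 drops to a single bond. The two methylene groups stay as they are and become the saturated part of the new ring.

What does it cost to reach the saddle point between these two ends?

Energies are electronic, at B3LYP-D3(BJ)/def2-SVP; the barrier is counted from the minimum at the reactant end of the path; each number in a solvent rests on single points at the gas-phase geometries and is set against the gas phase; 0.5 kcal/mol or less counts as about the same. For this extrusion of carbon monoxide, the calculation arrives at a barrier of 34.5 kcal/mol in the gas phase. For acetonitrile, the conductor-like model raises the barrier by 1.6 kcal/mol; SMD raises it by 2.9 kcal/mol. For toluene, the conductor-like model raises the barrier by 0.9 kcal/mol; SMD raises it by 2.4 kcal/mol. Of the two solvents in the conductor-like model, acetonitrile gives the higher barrier, by 0.7 kcal/mol. By charge is meant the IAO charge. The labelled atoms are C4 and O7 of the carbonyl group, the bridgeheads C5 and C8, and the alkene carbons C3 and C9; at them C8-C4 and C5-C4 break, C8-C9 and C3-C5 rise to double bonds, C9-C3 drops to a single bond, and C4-O7 is drawn double in the ketone and triple in carbon monoxide. Signs aside, the labelled atoms bear 0.44 e less charge at the transition state than at the reactant end of the path. In every 100 steps computed alike whose labelled atoms bear over 0.10 e less charge, signs aside, at the transition state, acetonitrile in the conductor-like model lowers the barrier in 31, raises it in 33 and leaves it about the same in 36: this step belongs to the 33 with the higher barrier; in SMD acetonitrile raises this step's barrier.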